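Let us start with what is drawn on the board. The four-carbon partner is `Br[C:2]([CH:8]=[CH2:5])=[CH2:6]`. Its bromine sits on C2, an inner carbon, and both ends, C5 and C6, are plain methylene groups. The other partner is `C[CH:1]=[O:4]`, with a methyl group and a hydrogen on C1 and nothing on O4. To reach `C[C@H:1]1[CH2:6][C:2](Br)=[CH:8][CH2:5][O:4]1`, C6-C1 forms and C5-O4 forms. C2-C8 rises to a double bond, while C6-C2, C8-C5 and C1-O4 each drop to a single bond. At the transition state the reacting atoms make a ring of six, in the exo arrangement.

How high should the climb be? The forecaster reasoned that a simple aldehyde would be a poor two-atom partner. It thought that the bromine would neither help nor hurt the four-carbon partner by much. The barrier was therefore expected to exceed that of an all-carbon cycloaddition of the same size. For the reaction energy, the forecaster argued that trading two pi bonds for two sigma bonds should release energy. It reasoned that the carbonyl pi bond is costly to give up and that the lost conjugation would trim the release.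

Now we need a convention: barriers are counted from the separated molecules; unless something else is named they are given in electronic energy, in the gas phase, at ωB97M-V/def2-TZVP//B3LYP-D3(BJ)/def2-SVP. For our saddle point the calculation gives a 26.8 kcal/mol barrier in electronic energy above the separated molecules at ωB97M-V/def2-TZVP//B3LYP-D3(BJ)/def2-SVP in the gas phase. The blind forecast of 28.0 kcal/mol for the barrier in electronic energy above the separated molecules at ωB97M-V/def2-TZVP//B3LYP-D3(BJ)/def2-SVP in the gas phase lies 1.2 kcal/mol over the calculated value and counts as a hit. On the energy of the ring closure as a whole, the blind forecast of -25.0 kcal/mol for the reaction energy in electronic energy between the separate, relaxed molecules of the two sides at ωB97M-V/def2-TZVP//B3LYP-D3(BJ)/def2-SVP in the gas phase lies 3.5 kcal/mol over the calculated value.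

From where do we count? The two partners can also meet in a complex, and from that zero we find a 29.5 kcal/mol barrier in electronic energy above the complex of the two partners at ωB97M-V/def2-TZVP//B3LYP-D3(BJ)/def2-SVP in the gas phase. At the level of the geometries themselves, counted from the complex of the two partners the barrier in electronic energy at B3LYP-D3(BJ)/def2-SVP in the gas phase is 4.1 kcal/mol higher than counted from the separated molecules. One caution: in a basis of this size each partner borrows the other's basis functions once the two are close, which lowers the complex and the transition state by a few kcal/mol against the separated molecules (basis-set superposition).

Next we keep the geometries and change the level. We see that on the geometries optimised at B3LYP-D3(BJ)/def2-SVP, the saddle point's and those of the minima on both sides, the barrier in electronic energy above the separated molecules in the gas phase comes to 21.4 kcal/mol at B3LYP-D3(BJ)/def2-SVP, 26.5 kcal/mol at M06-2X/def2-TZVP, 21.6 kcal/mol at PBE0-D3(BJ)/def2-TZVP and 26.8 kcal/mol at ωB97M-V/def2-TZVP. Taking the shifts one at a time, set against B3LYP-D3(BJ)/def2-SVP, M06-2X/def2-TZVP//B3LYP-D3(BJ)/def2-SVP raises the barrier, counted from the separated molecules, by 5.1 kcal/mol, both in electronic energy in the gas phase. By the same measure, set against B3LYP-D3(BJ)/def2-SVP, PBE0-D3(BJ)/def2-TZVP//B3LYP-D3(BJ)/def2-SVP moves the barrier, counted from the separated molecules, by 0.2 kcal/mol, which counts as about the same, both in electronic energy in the gas phase.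

The medium comes at the end of our round. For acetonitrile, going from the gas phase to a conductor-like polarizable continuum model of acetonitrile at B3LYP-D3(BJ)/def2-SVP, in electronic energy, raises the barrier, counted from the separated molecules, by 1.4 kcal/mol, and going from the gas phase to the SMD (solvation model based on density) continuum model of acetonitrile at B3LYP-D3(BJ)/def2-SVP, in electronic energy, moves the barrier, counted from the separated molecules, by 0.5 kcal/mol, which counts as about the same. For toluene, going from the gas phase to a conductor-like polarizable continuum model of toluene at B3LYP-D3(BJ)/def2-SVP, in electronic energy, moves the barrier, counted from the separated molecules, by 0.7 kcal/mol, which counts as about the same, and going from the gas phase to the SMD (solvation model based on density) continuum model of toluene at B3LYP-D3(BJ)/def2-SVP, in electronic energy, moves the barrier, counted from the separated molecules, by 0.3 kcal/mol, which counts as about the same.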